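What happens in this reaction, and how high is its barrier?

Start with what sits at the reacting atoms in the drawing: `COc1ccccc1[CH2:4][CH2:8][S@@:3](C)=[O:6]>>COc1ccccc1[CH:4]=[CH2:8].C[S:3][OH:6]`. The step drawn here, read from left to right, is a sulfoxide syn elimination. On the left stands one molecule, a two-carbon chain between a benzene ring and a sulfoxide group. C4 is the chain carbon attached to the ring, and it carries two hydrogens, one of them named H4. The ring carbon next to the point of attachment carries a methoxy group. C8 is the other chain carbon, a methylene group bonded to C4 and to S3. S3 carries a methyl group and the oxygen O6, and the drawing specifies its configuration. Reading along the chain from the hydrogen, the atoms run H4, C4, C8, S3, O6, each bonded to the next.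

Now compare the two sides of the arrow. Two bonds break: H4-C4 and C8-S3. One bond forms: H4-O6. C4-C8 rises to a double bond, and S3-O6 drops to a single bond. The methoxy group, the benzene ring and the methyl group on S3 are drawn the same on both sides, and O6 stays attached to S3.

The right side holds two molecules. One is `[CH2:8]=[CH:4]c1ccccc1OC`, where the new carbon-carbon double bond makes a vinyl group on the ring, beside the methoxy group; C4 now bears one hydrogen, and C8 bears two hydrogens and no sulfur. The other is `C[S:3][OH:6]`, where S3 bears the methyl group and O6, and O6 now bears the former H4.

Counted from the reactant at its lowest located minimum; in this class one molecule passes through the saddle point; all at B3LYP-D3(BJ)/def2-SVP, geometries and harmonic frequencies too, as an ideal gas at 298.15 K and 1 atm. Added here are the changes in zero-point energy and thermal enthalpy and the entropy term, which is minus the temperature times the change in entropy. 25.2 kcal/mol in electronic energy, 20.8 kcal/mol in free energy: a correction of -4.4 kcal/mol. One molecule keeps its translation and nearly all its rotation: the entropy term alone comes to -0.3 kcal/mol. In the 66 reactions counted for this class the median correction is -4.0 kcal/mol, four in five from -4.8 kcal/mol to -3.1 kcal/mol; here it lies inside that range. A margin of 0.9 kcal/mol around the electronic barrier less 4.0 kcal/mol took in at least four in five of these reactions: keep it for a further reaction. Here: 21.2 kcal/mol with the median correction, 20.8 kcal/mol by the calculation: 0.4 kcal/mol apart, inside the margin. On the same geometries the more reliable ωB97M-V/def2-TZVP gives this step an electronic barrier of 36.6 kcal/mol.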